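Bonds to make and break, by label, in `COC(=O)c1ccc([C:2](=[CH2:7])[N-:9][N+:3]#[C:5]C)cc1>>COC(=O)c1ccc([C:2]2=[N:9][N:3]=[C:5](C)[CH2:7]2)cc1`: C5-C7 forms, N9-C2 rises to a double bond, C2-C7 drops to a single bond, and C5-N3 drops from a triple to a double bond. As drawn, from left to right, this step is a 1,5-electrocyclisation of an N-vinyl nitrile imine.

Now the reactant, atom by atom. It is an open chain running C7, C2, N9, N3, C5, hanging off a benzene ring at C2. C7 is a terminal methylene, double-bonded to C2. C2 carries the benzene ring, and a methyl ester group sits on that ring para to C2. N9 is bonded to C2 and to N3 and carries the formal negative charge. N3 carries the formal positive charge and is triple-bonded to C5. C5 is the other end of the chain and bears a methyl group.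

So the two chain ends are C7 and C5, and joining them closes a ring. Note for later: no bond breaks outright in this step. Every pair of atoms bonded in the reactant stays bonded in the product, and the benzene ring and the ester group take no part in the changes as drawn.

What is new in the product is a five-membered ring of C2, N9, N3, C5 and C7, with both formal charges gone. C7 is now a ring methylene between C2 and C5, C2 bears the aryl group and a double bond to N9, and C5 bears the methyl group and a double bond to N3.

On geometries from B3LYP-D3(BJ)/def2-SVP throughout: electronic energies in the gas phase, with barriers from the reactant at its lowest located minimum. At B3LYP-D3(BJ)/def2-SVP this step's barrier is 17.2 kcal/mol, at B3LYP-D3(BJ)/def2-TZVP 16.0 kcal/mol: a move by -1.2 kcal/mol. The class's own record, 52 steps computed alike: a median move of -1.1 kcal/mol, eight of ten from -1.4 kcal/mol to -0.9 kcal/mol: this step lies inside that span. Add the class's median to a barrier at B3LYP-D3(BJ)/def2-SVP: in eight of ten or more of these steps the sum lay within 0.3 kcal/mol of the barrier at B3LYP-D3(BJ)/def2-TZVP; on a next step of the class allow for as much. For this step too the sum came within the allowance: 16.1 kcal/mol, 0.1 kcal/mol from its barrier at B3LYP-D3(BJ)/def2-TZVP; taken as it is, the barrier at B3LYP-D3(BJ)/def2-SVP misses that at B3LYP-D3(BJ)/def2-TZVP by 1.2 kcal/mol; this step is itself among the 52 steps counted.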